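Note to self on the sulfur-to-sulfur methyl transfer. The forecaster thought of a backside substitution at a methyl carbon as soon as it saw the two structures. The whole reaction is `CC[S-:4].CC(C)[S@+:6](C)[CH3:2]>>CC[S:4][CH3:2].CC(C)[S:6]C`. Reading the drawing: an anionic sulfur, S4, sits at the end of an ethyl chain, and a cationic sulfur, S6, carries an isopropyl group and two methyl groups, one of which is C2. The S4-C2 bond forms and the C2-S6 bond breaks, and both products are neutral.

The forecaster reasoned that a methyl carbon should leave the approach from the back open. It reasoned that a soft anionic sulfur attacking and a neutral sulfide leaving should make for long partial bonds on both sides of the carbon. On the barrier, the forecaster argued that the polar medium would stabilise the two separated ions, so that a real climb should remain from that starting point. The forecaster assumed that cancelling two opposite charges would release energy, and it reasoned that the transition state should therefore come early. From that the forecaster inferred that the forming bond would be the more stretched of the two, and it thought that the breaking bond would be stretched only moderately.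

Now the calculation, geometry before energies. Names to keep straight: partner A is `CC[S-:4]`, which bears S4, and partner B is `CC(C)[S+:6](C)[CH3:2]`, which bears C2 and S6. As for the course of the reaction, the path runs in one stage. The optimised saddle point has a single imaginary frequency of 495i cm-1 and an angle S4-C2-S6 of 178° at the transition state. For the motion along that mode, S4-C2 makes up 49% of the stretching of the two forming and breaking bonds in the imaginary mode, and C2-S6 makes up 51% of the stretching of the two forming and breaking bonds in the imaginary mode.

Start with the new bond. The saddle point shows S4-C2 at 2.57 Å at the transition state, against S4-C2 at 1.82 Å at the product end of the path. On this distance, the blind forecast of 2.45 Å for S4-C2 at the transition state came out 0.12 Å too short, which counts as a hit. Then the bond to the leaving sulfur: the path starts with C2-S6 at 1.81 Å at the reactant end of the path and reaches C2-S6 at 2.23 Å at the transition state. The forecast of 2.30 Å for C2-S6 came out 0.07 Å too long, which counts as a hit.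

Where does the charge go? A convention to note down for this: charges are IAO charges and bond orders are Wiberg bond orders in the IAO basis, at B3LYP-D3(BJ)/ma-def2-SVP (with p functions on hydrogen). S4 carries a charge of -0.85 e on S4 at the reactant end of the path and then a charge of -0.60 e on S4 at the transition state. S6 goes from a charge of 0.69 e on S6 at the reactant end of the path to a charge of 0.36 e on S6 at the transition state. Counted over whole molecules, partner A has given up 0.34 e of charge at the transition state.

How high is the climb? One more convention: energies are given in electronic energy at ωB97M-V/def2-TZVP//B3LYP-D3(BJ)/ma-def2-SVP (with p functions on hydrogen) in a conductor-like polarizable continuum model of acetonitrile, unless something else is named, and a barrier is counted from the separated molecules; the geometries were optimised in that medium too. Splitting the barrier into its parts, the 0.0 kcal/mol of electronic energy to distort partner A, the 20.5 kcal/mol of electronic energy to distort partner B and the electronic interaction energy of -12.1 kcal/mol between them add up to the barrier of 8.4 kcal/mol in electronic energy above the separated molecules at B3LYP-D3(BJ)/ma-def2-SVP (with p functions on hydrogen) in a conductor-like polarizable continuum model of acetonitrile. The reaction as a whole comes with a reaction energy of -31.0 kcal/mol in electronic energy between the separate, relaxed molecules of the two sides at ωB97M-V/def2-TZVP//B3LYP-D3(BJ)/ma-def2-SVP (with p functions on hydrogen) in a conductor-like polarizable continuum model of acetonitrile. Other functionals on the same geometries are worth keeping beside it: the calculation has a barrier in electronic energy above the separated molecules at PBE0-D3(BJ)/def2-TZVP//B3LYP-D3(BJ)/ma-def2-SVP (with p functions on hydrogen) in a conductor-like polarizable continuum model of acetonitrile that comes to 9.9 kcal/mol. Another one has a barrier in electronic energy above the separated molecules at M06-2X/def2-TZVP//B3LYP-D3(BJ)/ma-def2-SVP (with p functions on hydrogen) in a conductor-like polarizable continuum model of acetonitrile that comes to 12.4 kcal/mol. The number I use as reference is a barrier in electronic energy above the separated molecules at ωB97M-V/def2-TZVP//B3LYP-D3(BJ)/ma-def2-SVP (with p functions on hydrogen) in a conductor-like polarizable continuum model of acetonitrile that comes to 13.2 kcal/mol. Against that reference, the blind forecast of 11.0 kcal/mol for the barrier in electronic energy above the separated molecules at ωB97M-V/def2-TZVP//B3LYP-D3(BJ)/ma-def2-SVP (with p functions on hydrogen) in a conductor-like polarizable continuum model of acetonitrile came out 2.2 kcal/mol too low.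

What remains is the place of the saddle point along the path, read from the bond orders. The computed structure has an S4-C2 bond order of 0.40 at the transition state and a C2-S6 bond order of 0.54. In terms of progress, S4-C2 has made 38% of its change in bond order, and C2-S6 has made 45% of its change in bond order. On average the two forming and breaking bonds stand at 42% of their change in bond order. The same analysis yields a synchronicity of 0.92 at the transition state. Concerning the position, the blind forecast that the transition state would be early does not hold: this is a central transition state.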